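`[H]/N=[C:5](/N)[C:9](N)(N)[C-:4]=[NH2+:3]`

Two amino groups sit on C9, the carbon between the reacting atoms C4 and C5, in `[H]/N=[C:5](/N)[C:9](N)(N)[C-:4]=[NH2+:3]>>[H]/N=[C:5](/N)[C:4]([NH2:3])=[C:9](N)N`. The bonds that change in this step: a carbon-carbon bond forms, a carbon-carbon bond breaks, a carbon-carbon single bond becomes a double bond and a carbon-nitrogen double bond becomes a single bond; the members of its class, steps that start from one molecule, drawn from a public data set and recomputed here, share this pattern. The class takes in which changing bonds share an atom and leaves out all else in a structure; in size the members go up to 10 non-hydrogen atoms.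

What does the reactant hold around these atoms? In `[H]/N=[C:5](/N)[C:9](N)(N)[C-:4]=[NH2+:3]`, C9 has four neighbours: two amino nitrogens, C5 and C4. C5 bears an amino group and a doubly bonded nitrogen that carries one hydrogen. C4 has two neighbours, C9 and N3, and a formal negative charge. N3 is doubly bonded to C4, carries two hydrogens and has a formal positive charge, and the molecule as a whole is neutral.

Which bonds change, and between which atoms? C9-C5 breaks and C4-C5 forms in the same step, and C5, with its two nitrogens, passes from C9 to the neighbouring carbon C4. C4-C9 rises to a double bond, and C4-N3 drops to a single bond. At the saddle point C4, C5 and C9 form a ring of three atoms, and N3 lies outside it.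

What is new in the product? The product `[H]/N=[C:5](/N)[C:4]([NH2:3])=[C:9](N)N` has no formal charges. C4 now bears C5, the amino group of N3 and a double bond to C9.

On geometries from B3LYP-D3(BJ)/def2-SVP throughout: electronic energies in the gas phase, with barriers from the minimum at the reactant end of the path. At B3LYP/def2-SVP this step's barrier is 28.2 kcal/mol, at B3LYP-D3(BJ)/def2-SVP 28.5 kcal/mol: a move by +0.3 kcal/mol. Eight of ten of the 137 steps of its class computed alike show a move between -0.4 kcal/mol and +0.6 kcal/mol, with a median of +0.2 kcal/mol: this step lies inside that span. A small median move, +0.2 kcal/mol: the allowance is what to mind; for a next step computed alike expect the barrier at B3LYP-D3(BJ)/def2-SVP within 0.6 kcal/mol of its barrier at B3LYP/def2-SVP plus the class's median: it held in eight of ten or more of these steps. This step itself: 28.2 kcal/mol at B3LYP/def2-SVP against 28.5 kcal/mol at B3LYP-D3(BJ)/def2-SVP, 0.3 kcal/mol apart; with the median added 28.4 kcal/mol, 0.1 kcal/mol apart: within the allowance. This step is one of the 137 steps counted.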